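What exactly do we mean by the barrier of this step, when one saddle point can be quoted as several numbers?

Let us begin with the drawing: `C1CC[CH:2]=[N+:3]([O-:9])C1.COCC[C:5]#[CH:7]>>COCC[C:5]1=[CH:7][O:9][N:3]2CCCC[C@H:2]21`. In the six-membered ring of the first molecule, C2 carries one hydrogen and a double bond to N3. N3 carries a positive formal charge and O9 a negative one. In the second molecule, C7 is the alkyne end that bears hydrogen, and C5 bears a two-carbon chain ending in a methoxy group. As drawn, from left to right, this step is a 1,3-dipolar cycloaddition of a nitrone to an alkyne. Two new bonds must form, C2-C5 and O9-C7, and the reacting atoms form a ring of five atoms at the transition state. C2-N3 drops to a single bond, and C5-C7 ends as a double bond.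

What height should we look for? The forecaster reasoned that the ring holds C2 and O9 in the geometry the addition needs, and that the chain neither activates nor deactivates the triple bond. The drawing puts oxygen on the unsubstituted C7. The forecaster reasoned that the opposite orientation would be slightly easier, and that contact between the chain on C5 and the ring carbons beside C2 would add to the barrier. For the overall energy, the forecaster reasoned that two pi bonds would be exchanged for two new sigma bonds, and that closing the new ring should give back only part of that gain.

Now we need a convention for the energies. Here the level is ωB97M-V/def2-TZVP//B3LYP-D3(BJ)/def2-SVP in the gas phase, energies are told in electronic energy and a barrier is measured from the separated molecules, save where something else is named. The calculation finds a barrier of 13.3 kcal/mol above the separated molecules, in electronic energy at ωB97M-V/def2-TZVP//B3LYP-D3(BJ)/def2-SVP in the gas phase. The blind forecast of 18.0 kcal/mol for the barrier in electronic energy above the separated molecules at ωB97M-V/def2-TZVP//B3LYP-D3(BJ)/def2-SVP in the gas phase lies 4.7 kcal/mol over the calculated value.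

Next comes the starting point of the count. The two partners also form a complex, and the same saddle point then shows a barrier of 19.8 kcal/mol above the complex of the two partners, in electronic energy at ωB97M-V/def2-TZVP//B3LYP-D3(BJ)/def2-SVP in the gas phase. The distance between the two starting points can be read at the geometry's own level as well. Counted from the complex of the two partners the barrier in electronic energy at B3LYP-D3(BJ)/def2-SVP in the gas phase is 9.4 kcal/mol higher than counted from the separated molecules. One caution: in a basis of this size each partner borrows the other's basis functions once the two are close, which lowers the complex and the transition state by a few kcal/mol against the separated molecules (basis-set superposition).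

Now let us keep the geometries and change the level. In the calculation, on the geometries optimised at B3LYP-D3(BJ)/def2-SVP, the saddle point's and those of the minima on both sides, the barrier in electronic energy above the separated molecules in the gas phase comes to 7.9 kcal/mol at B3LYP-D3(BJ)/def2-SVP, 12.8 kcal/mol at M06-2X/6-311+G(d,p), 11.5 kcal/mol at PBE0-D3(BJ)/def2-TZVP, 10.1 kcal/mol at ωB97X-D/def2-SVP and 13.3 kcal/mol at ωB97M-V/def2-TZVP. Taking these in turn, with B3LYP-D3(BJ)/def2-SVP as the reference, M06-2X/6-311+G(d,p)//B3LYP-D3(BJ)/def2-SVP gives a barrier, counted from the separated molecules, that is 4.9 kcal/mol higher, in electronic energy in the gas phase. Next, with B3LYP-D3(BJ)/def2-SVP as the reference, PBE0-D3(BJ)/def2-TZVP//B3LYP-D3(BJ)/def2-SVP gives a barrier, counted from the separated molecules, that is 3.6 kcal/mol higher, in electronic energy in the gas phase. Then, with B3LYP-D3(BJ)/def2-SVP as the reference, ωB97X-D/def2-SVP//B3LYP-D3(BJ)/def2-SVP gives a barrier, counted from the separated molecules, that is 2.2 kcal/mol higher, in electronic energy in the gas phase.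

Last comes the medium. The barrier, counted from the separated molecules, rises by 3.8 kcal/mol on the way from the gas phase into a conductor-like polarizable continuum model of acetonitrile, at B3LYP-D3(BJ)/def2-SVP, in electronic energy, and the barrier, counted from the separated molecules, rises by 3.5 kcal/mol on the way from the gas phase into the SMD (solvation model based on density) continuum model of acetonitrile, at B3LYP-D3(BJ)/def2-SVP, in electronic energy. In the same way, the barrier, counted from the separated molecules, rises by 2.1 kcal/mol on the way from the gas phase into a conductor-like polarizable continuum model of toluene, at B3LYP-D3(BJ)/def2-SVP, in electronic energy, and the barrier, counted from the separated molecules, rises by 2.5 kcal/mol on the way from the gas phase into the SMD (solvation model based on density) continuum model of toluene, at B3LYP-D3(BJ)/def2-SVP, in electronic energy.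

Where does the step lead? The path shows a reaction energy that comes to -38.9 kcal/mol between the minima at the two ends of the path, in electronic energy at ωB97M-V/def2-TZVP//B3LYP-D3(BJ)/def2-SVP in the gas phase. The geometry's level shows a reaction energy that comes to -35.7 kcal/mol between the minima at the two ends of the path, in electronic energy at B3LYP-D3(BJ)/def2-SVP in the gas phase. The step also has a reaction energy that comes to -45.4 kcal/mol between the separate, relaxed molecules of the two sides, in electronic energy at ωB97M-V/def2-TZVP//B3LYP-D3(BJ)/def2-SVP in the gas phase. The blind forecast of -45.0 kcal/mol for the reaction energy in electronic energy between the separate, relaxed molecules of the two sides at ωB97M-V/def2-TZVP//B3LYP-D3(BJ)/def2-SVP in the gas phase lies 0.4 kcal/mol over the calculated value and counts as a hit.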